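`FC(F)(F)[C:7]#[N+:1][S-:8].COC[C:5](c1ncco1)=[O:4]>>COC[C@:5]1(c2ncco2)[S:8][N:1]=[C:7](C(F)(F)F)[O:4]1`

`N#CC[C:7]#[N+:1][S-:8].COC[C:5](c1ncco1)=[O:4]>>COC[C@:5]1(c2ncco2)[S:8][N:1]=[C:7](CC#N)[O:4]1`

One class holds both reactions shown: taken from left to right as drawn, either one is a 1,3-dipolar cycloaddition of a nitrile sulfide to a carbonyl group.

One group is changed between the two structures, and it stands on C7: the trifluoromethyl member carries a trifluoromethyl group there, the cyanomethyl member a cyanomethyl group. The left-hand side of each reaction holds two separate molecules. One is the nitrile sulfide, a chain of C7, N1 and S8 with a formal plus charge on N1 and a formal minus charge on S8. The other is the ketone, the same molecule in both members, with C5 as its carbonyl carbon and O4 as its carbonyl oxygen; C5 bears a methoxymethyl group and an oxazole ring. The right-hand side of each reaction is one molecule built around a new five-membered ring, and the formal charges are gone. Two bonds form, C7-O4 and S8-C5. As drawn, no bond is lost outright. C7-N1 is a triple bond on the left and a double bond on the right, and O4-C5 drops to a single bond. On both sides, the trifluoromethyl group is attached directly to C7, an atom whose bonds change. The cyanomethyl group is attached there too, through its methylene carbon, and its cyano group stands one atom further off.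

Reactants and products keep their gas-phase structures, and the solvent model is applied to these in a single-point calculation; only the medium changes; the reaction energies stay electronic and at B3LYP-D3(BJ)/def2-SVP; right-hand side less left-hand side, taken between the separate, relaxed molecules of the two sides: that is either member's reaction energy; lower means more negative or less positive, and a lower member is named only where the two differ by more than 1.0 kcal/mol. In the gas phase, -36.8 kcal/mol is computed as the reaction energy of the trifluoromethyl member, -37.9 kcal/mol as that of the cyanomethyl member; the difference comes to 1.1 kcal/mol, and the lower value belongs to the cyanomethyl member. Taken in a conductor-like polarizable continuum model of acetonitrile, the reaction energy is -34.2 kcal/mol in the trifluoromethyl member's case and -31.5 kcal/mol in the cyanomethyl member's: a difference of 2.7 kcal/mol, and the trifluoromethyl member lies lower. Subtracting the trifluoromethyl member's reaction energy from the cyanomethyl member's gives the energy of a formal exchange: the cyanomethyl member's reaction forwards, the trifluoromethyl member's backwards. As the medium changes, the trifluoromethyl member's reaction energy shifts by +2.6 kcal/mol, the cyanomethyl member's by +6.4 kcal/mol; the difference between the two changes by 3.8 kcal/mol, from -1.1 kcal/mol to +2.7 kcal/mol. In this class, where 38 pairs of 36 reactions are counted, by size, reaction energies shift by 4.8 kcal/mol in the median and differences change by 1.6 kcal/mol; eight in ten differences change by no more than 2.8 kcal/mol; 31 pairs can be ranked in the gas phase, and in the conductor-like model of acetonitrile the ranking is unchanged in 29, reversed in 1 and lost, as too close, in 1; this pair was itself counted for the class. If a further pair from the class is to be judged, carry the difference in the gas phase over unchanged; eight times out of ten the difference in the conductor-like model of acetonitrile lies within 2.8 kcal/mol of that; in 29 of the 31 ranked pairs the lower member stays the same; single reaction energies are shifted at least twice as much, 4.8 kcal/mol against 1.6 kcal/mol in the median; whether the continuum model is right in itself, these counts do not say. Carried over unchanged, this pair's difference would be off by 3.8 kcal/mol, outside the 2.8 kcal/mol allowed; the ranking is reversed: the cyanomethyl member lies lower in the gas phase, the trifluoromethyl member in the conductor-like model of acetonitrile.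

How often such an estimate holds was counted on some computed cases of the class; for further cases it may hold less often.

The gas-phase reaction energies are better taken from ωB97M-V/def2-TZVP, which on the same geometries gives -46.4 kcal/mol for the trifluoromethyl member and -45.9 kcal/mol for the cyanomethyl member. By those values the two reaction energies are too close to rank.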